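How far have the two new ring bonds come by the time this pair of molecules reaches the top of its climb? Start with the drawing: `CC(=O)[N-:2][N+:4](C)=[CH2:6].FC(F)(F)C[C:1]#[CH:7]>>CC(=O)[N:2]1[N:4](C)[CH2:6][C:1](CC(F)(F)F)=[CH:7]1`. As drawn, from left to right, this step is a 1,3-dipolar cycloaddition of an azomethine imine to an alkyne. Partner A is `[CH2:6]=[N+:4](C)[N-:2]C(C)=O`, which bears N2, N4 and C6, and partner B is `[CH:7]#[C:1]CC(F)(F)F`, which bears C1 and C7.

Look at partner A. C6 is a bare methylene end, double-bonded to N4, and N4 carries a methyl group and a formal positive charge. N2, next to it, carries the formal negative charge and an acetyl group. In partner B, C7 is the terminal alkyne carbon with its hydrogen, while C1 carries a methylene group that leads on to a trifluoromethyl group.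

Two bonds form, C6-C1 and N2-C7, and the product holds a five-membered ring. No bond breaks outright in the drawing. C6-N4 drops to a single bond, and C1-C7 goes from a triple to a double bond. That leaves a few open questions for a chemist planning to make this ring. Does either new bond run ahead of the other? How close to the product does the top of the climb lie? Which partner hands over electrons, and which one pays more to get into shape?

Take the geometry to begin with. The optimised transition state has C6-C1 at 2.32 Å and N2-C7 at 2.24 Å at the transition state. For scale, the finished ring has a C6-C1 distance of 1.52 Å at the product end of the path and an N2-C7 distance of 1.40 Å.

Distances alone give only part of the answer, and bond orders help here. Charges are IAO charges and bond orders are Wiberg bond orders in the IAO basis, at B3LYP-D3(BJ)/def2-SVP. The bond order of C6-C1 at the transition state, 0.27, and that of N2-C7, 0.27, are about the same. C6-C1 and N2-C7 are about equally far along at the transition state. Measured against the product, C6-C1 has covered 26% of the way to its product bond order at the transition state, and N2-C7 has covered 23% of the way to its product bond order. The two old multiple bonds show a bond order of 1.46 for C6-N4 and a bond order of 2.55 for C1-C7. This is an early transition state, and the path has a single stage.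

Now the electrons: which way do they move? Partner A has given up 0.07 e of charge at the transition state, and partner B has taken up 0.07 e of charge at the transition state. On the frontier orbitals, the gap from the HOMO of partner B to the LUMO of partner A at B3LYP-D3(BJ)/def2-SVP, 6.2 eV, is smaller than the gap from the HOMO of partner A to the LUMO of partner B at B3LYP-D3(BJ)/def2-SVP, 6.5 eV.

How high is the climb itself? Energies are given in electronic energy at ωB97M-V/def2-TZVP//B3LYP-D3(BJ)/def2-SVP in the gas phase and a barrier is counted from the complex of the two partners, unless something else is named. The calculation gives a barrier that comes to 15.3 kcal/mol in electronic energy above the complex of the two partners at ωB97M-V/def2-TZVP//B3LYP-D3(BJ)/def2-SVP in the gas phase.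

What does bending each partner into shape cost? The electronic distortion energy of partner B at B3LYP-D3(BJ)/def2-SVP in the gas phase, 9.6 kcal/mol, is smaller than that of partner A, 12.1 kcal/mol. Counted from the separated molecules, the balance runs like this: the 12.1 kcal/mol of electronic energy to distort partner A, the 9.6 kcal/mol of electronic energy to distort partner B and the electronic interaction energy of -15.1 kcal/mol between them add up to the barrier of 6.6 kcal/mol in electronic energy above the separated molecules at B3LYP-D3(BJ)/def2-SVP in the gas phase.

And where does the step end? Past the top comes a reaction energy of -59.6 kcal/mol in electronic energy between the minima at the two ends of the path at ωB97M-V/def2-TZVP//B3LYP-D3(BJ)/def2-SVP in the gas phase.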